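Let us put the step on the board: `C[CH:5]=O.N[C:7]#[N:8]>>C[C:5](=O)/[N:8]=[CH:7]/N`. Two bonds have to be made, C7-H5 and C5-N8, and one has to be broken, C5-H5. The triple bond C7-N8 ends up as a double bond in the product. So H5 moves from the carbonyl carbon C5 to C7, the carbon of the cyano group, and N8, the nitrogen of that group, becomes attached to C5. In the drawn product, C5 keeps its oxygen and its methyl group, and C7 keeps its amino group.

At the saddle point of this step the reacting atoms form a ring of four atoms. We take that saddle point and the minima on both sides as optimised at B3LYP-D3(BJ)/def2-SVP, and those geometries stay fixed for everything that comes next: B3LYP/def2-SVP and M06-2X/def2-TZVP are single points on them.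

Now the questions for the board. What happens to the barrier when we leave the geometry's own level? Which way does it shift at each of the other levels, and by how much? And how high is the barrier at each one? To keep our bookkeeping straight, what follows is electronic energy at B3LYP-D3(BJ)/def2-SVP in the gas phase wherever nothing else is named, with each barrier counted from the separated molecules.

We start with the dispersion term. At B3LYP-D3(BJ)/def2-SVP, in electronic energy, the D3(BJ) dispersion term lowers the barrier, counted from the separated molecules, by 3.7 kcal/mol. Then we turn to the other single point. Set against B3LYP-D3(BJ)/def2-SVP, M06-2X/def2-TZVP//B3LYP-D3(BJ)/def2-SVP raises the barrier, counted from the separated molecules, by 5.7 kcal/mol, both in electronic energy in the gas phase.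

With the shifts on the board, we write down the barriers themselves in that same order, beginning from the geometry's own level. Keeping the structures of the saddle point and of the minima on both sides as B3LYP-D3(BJ)/def2-SVP gave them, the barrier in electronic energy above the separated molecules in the gas phase is 52.2 kcal/mol at B3LYP-D3(BJ)/def2-SVP, 55.9 kcal/mol at B3LYP/def2-SVP and 57.9 kcal/mol at M06-2X/def2-TZVP.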